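Which bonds change in this step, and what margin do I keep on a further step of its kind?

Take the drawing first: `c1coc([N+:10](=[CH2:4])[CH-:9]/[CH:5]=[CH:2]\[CH3:6])c1>>c1coc([N:10]([CH3:4])/[CH:9]=[CH:5]\[CH:2]=[CH2:6])c1`. N10 carries a furan ring through the ring carbon next to the ring oxygen, and the same nitrogen holds the two carbons C4 and C9.

As drawn, from left to right, this step is a [1,6] shift of hydrogen from a methyl group, cis to the dipole on the far carbon of the vinyl group, to the methylene end of a vinyl azomethine ylide, giving an N-methyl-1-aminodiene.

On the left stands the ylide `[CH2:4]=[N+:10]([CH-:9]/[CH:5]=[CH:2]\[CH3:6])c1ccco1`, with a formal positive charge on N10 and a formal negative charge on C9. C4 is the methylene end, doubly bonded to N10 and carrying two hydrogens. C9 bears one hydrogen and is joined to the vinyl carbon C5, whose double bond to C2 is drawn cis. C2 carries the methyl carbon C6, and H6 is one of the three hydrogens on C6. Besides its hydrogens, C4 has N10 as its sole neighbour, and C6 has C2.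

On the right stands the diene `[CH2:6]=[CH:2]/[CH:5]=[CH:9]\[N:10]([CH3:4])c1ccco1`, neutral as drawn, with C4 as a methyl group on N10 and C6 as a methylene end. H6 passes from C6 to C4: H6-C4 forms and H6-C6 breaks. C6-C2 rises to a double bond, and so does C5-C9. C2-C5 drops to a single bond, and so does N10-C4.

All energies are electronic energies in the gas phase; the geometries come from B3LYP-D3(BJ)/def2-SVP and stay the same at both levels; reaction energies are differences between the reactant and the product, each at its lowest located minimum. The reaction energy of this step is -28.7 kcal/mol at B3LYP-D3(BJ)/def2-SVP, -32.9 kcal/mol at ωB97M-V/def2-TZVP: the reaction energy shifts by -4.2 kcal/mol. Within the class, over 127 counted steps, shifts run from -5.7 kcal/mol to -3.3 kcal/mol in eight cases of ten, with a median of -4.5 kcal/mol; this step, one of those counted, lies inside that span. For a further step of this class, the reaction energy at ωB97M-V/def2-TZVP is estimated as the one at B3LYP-D3(BJ)/def2-SVP less 4.5 kcal/mol, allowing 1.2 kcal/mol, as far as that span reaches from the median; the margin tells how well the one level can stand in for the other in this class, not how accurate either is. This step by the rule: -28.7 kcal/mol less 4.5 kcal/mol comes to -33.2 kcal/mol, against -32.9 kcal/mol at ωB97M-V/def2-TZVP; the two values lie 0.3 kcal/mol apart, inside the margin; without the median shift the two values lie 4.2 kcal/mol apart.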